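Which bonds change in `C[C@:6]1(c2cccnc2)[CH:2]=[CH:7][C:4]1=O>>C/[C:6](c1cccnc1)=[CH:2]\[CH:7]=[C:4]=O`, and how high is the barrier of this step?

Start with the groups at the reacting atoms. C6 carries a methyl group and a pyridine ring, attached through the ring carbon meta to the ring nitrogen, and it is bonded to C2 and to C4. C4 is the carbonyl carbon, with its oxygen doubly bonded, and it stands between C6 and C7. C2 and C7 each carry one hydrogen and are joined by a double bond. These four carbons make up the four-membered ring of the reactant. The step drawn here, read from left to right, is an electrocyclic ring opening of a cyclobutenone to a vinylketene. C4-C6 breaks, and the ring is gone. C7-C2 drops to a single bond. C4-C7 rises to a double bond, leaving C4 with two double bonds, one to oxygen and one to C7. C2-C6 rises to a double bond, and C6 now bears the methyl group and the pyridine ring at the end of an open chain.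

Geometries from B3LYP-D3(BJ)/def2-SVP; on them electronic energies in the gas phase, barriers from the minimum at the reactant end of the path. At M06-2X/def2-TZVP this step's barrier is 26.0 kcal/mol, at ωB97M-V/def2-TZVP 27.8 kcal/mol: a move by +1.8 kcal/mol. The moves of 127 steps computed alike in its class have the median +1.0 kcal/mol; between +0.6 kcal/mol and +1.5 kcal/mol fall eight of ten moves: this step lies over the upper end of that span. The class's median added to the barrier at M06-2X/def2-TZVP estimates the barrier at ωB97M-V/def2-TZVP for a next step computed alike, 0.5 kcal/mol being the allowance: for eight of ten or more of the counted steps the allowance was enough. This step's own barriers, 26.0 kcal/mol at M06-2X/def2-TZVP and 27.8 kcal/mol at ωB97M-V/def2-TZVP, differ by 1.8 kcal/mol; the sum with the median, 27.0 kcal/mol, is 0.8 kcal/mol off, outside the allowance. The 127 steps counted include this step.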